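`C[N:6]=[N+:4]=[N-:5].C[C:8]#[C:1]c1ccc(Cl)cc1`

For the bonds at N6, N5, C8 and C1 that have to be made and broken, the starting point is the labelled reaction `C[N:6]=[N+:4]=[N-:5].C[C:8]#[C:1]c1ccc(Cl)cc1>>C[n:6]1[n:4][n:5][c:1](-c2ccc(Cl)cc2)[c:8]1C`. As drawn, from left to right, this step is a 1,3-dipolar cycloaddition of an azide to an alkyne. New on the product side are N6-C8 and N5-C1, each joining an end of the azide's nitrogen chain to a carbon of the alkyne. No atom pair bonded on the left is separated on the right, so the drawing shows no bond as gone outright. The first molecule on the left is methyl azide, an unbranched chain of three nitrogens in the sequence N6, N4, N5. Its methyl group stands on N6, N6-N4 and N4-N5 are drawn as double bonds, N4 carries a formal positive charge and N5 a formal negative charge. The second molecule is an alkyne with a triple bond C8-C1, a methyl group on C8 and a para-chlorophenyl ring on C1. The single molecule on the right is a neutral triazole, whose ring of five atoms runs N6, N4, N5, C1, C8. In this ring, C8-C1, N6-N4 and N4-N5 are ring bonds. The methyl-bearing N6 is bonded to the methyl-bearing C8, and the para-chlorophenyl-bearing C1 is bonded to N5, which has no substituent. All energies are electronic energies in the gas phase; reaction energies are differences between the separate, relaxed molecules of the two sides; the two levels differ in how the energy is computed, not in the structures: the geometries are those of B3LYP-D3(BJ)/def2-SVP. The reaction energy of this step is -65.9 kcal/mol at B3LYP/def2-SVP, -73.4 kcal/mol at B3LYP-D3(BJ)/def2-SVP; the shift is -7.5 kcal/mol. Within the class, over 427 counted steps, the median shift is -6.7 kcal/mol, with eight of ten between -8.2 kcal/mol and -5.3 kcal/mol; this step is among those counted and lies inside that span. On a further step of the class, the class's rule gives that step's reaction energy at B3LYP-D3(BJ)/def2-SVP as the one at B3LYP/def2-SVP less 6.7 kcal/mol, allowing 1.5 kcal/mol, as far as that span reaches from the median; the margin is on the shift between the two levels alone, not on how accurate either level is. On this step: -65.9 kcal/mol less 6.7 kcal/mol gives -72.6 kcal/mol; the value computed at B3LYP-D3(BJ)/def2-SVP is -73.4 kcal/mol, 0.8 kcal/mol away, inside the margin.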